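Let us put the step on the board and read it slowly: `CCCS(=O)(=O)[N:9]=[S@:1](C)[CH2:5][C:8](C)=[CH2:3]>>CCCS(=O)(=O)[N:9]([CH2:3][C:8](C)=[CH2:5])[S:1]C`. We begin with what sits on the reacting atoms. On the left, S1 carries a methyl group and the methylene carbon C5, and it is joined to N9. N9 bears the propylsulfonyl group. Next to C5 stands C8, which carries a methyl group of its own and the terminal methylene carbon C3. On the right, N9 holds three groups: the propylsulfonyl group, the methylthio group built on S1, and the methylene carbon C3. C8 keeps its methyl group.

The step drawn here, read from left to right, is a [2,3] rearrangement of an allyl sulfilimine to an N-allyl sulfenamide.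

Reading across the arrow, C3-N9 forms and C5-S1 breaks. C8-C5 rises to a double bond, and C3-C8 and S1-N9 each drop to a single bond. We have a saddle point and the minima on both sides, all optimised at B3LYP-D3(BJ)/def2-SVP. Each of the other levels on our board is a single point on those geometries. So we have two questions for each level. How high is the barrier for this rearrangement? And what is the reaction energy?

One convention goes on the board now: what follows is electronic energy at B3LYP-D3(BJ)/def2-SVP in the gas phase, with each barrier counted from the reactant at its lowest located minimum, wherever nothing else is named.

We start with the level of the geometries, where the calculation gives a barrier of 11.3 kcal/mol at B3LYP-D3(BJ)/def2-SVP in the gas phase, in electronic energy, above the reactant at its lowest located minimum. For the whole step we write down a -24.7 kcal/mol reaction energy at B3LYP-D3(BJ)/def2-SVP in the gas phase, in electronic energy, between the reactant and the product, each at its lowest located minimum.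

Now we turn to the single points and take them one at a time. The first gives the saddle point a barrier of 17.5 kcal/mol at M06-2X/6-311+G(d,p)//B3LYP-D3(BJ)/def2-SVP in the gas phase, in electronic energy, above the reactant at its lowest located minimum. Beside it we note a -23.9 kcal/mol reaction energy at M06-2X/6-311+G(d,p)//B3LYP-D3(BJ)/def2-SVP in the gas phase, in electronic energy, between the reactant and the product, each at its lowest located minimum. We set that barrier against our reference: with B3LYP-D3(BJ)/def2-SVP as the reference, M06-2X/6-311+G(d,p)//B3LYP-D3(BJ)/def2-SVP gives a barrier, counted from the reactant at its lowest located minimum, that is 6.2 kcal/mol higher, in electronic energy in the gas phase.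

For the remaining single point we write a barrier of 18.2 kcal/mol at ωB97X-D/6-311+G(d,p)//B3LYP-D3(BJ)/def2-SVP in the gas phase, in electronic energy, above the reactant at its lowest located minimum, and for the whole step a -22.9 kcal/mol reaction energy at ωB97X-D/6-311+G(d,p)//B3LYP-D3(BJ)/def2-SVP in the gas phase, in electronic energy, between the reactant and the product, each at its lowest located minimum. The same comparison closes the column: with B3LYP-D3(BJ)/def2-SVP as the reference, ωB97X-D/6-311+G(d,p)//B3LYP-D3(BJ)/def2-SVP gives a barrier, counted from the reactant at its lowest located minimum, that is 6.9 kcal/mol higher, in electronic energy in the gas phase. Outside that comparison, ωB97M-V/def2-TZVP, which benchmarks usually find more accurate, gives this step a barrier of 21.5 kcal/mol and a reaction energy of -16.8 kcal/mol on the same geometries.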